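Two bonds have to break in `CC(C)(C)[C@@H:2]1[O:8][O:4][O:7][C@H:1]1C>>C[CH:1]=[O:7].CC(C)(C)/[CH:2]=[O+:8]/[O-:4]`: C2-C1 and O4-O7. Two others each rise to a double bond: C2-O8 and O7-C1.

As drawn, from left to right, this step is a cycloreversion of a primary ozonide to a carbonyl oxide and a carbonyl compound.

What is the reactant? `C[C@@H:1]1[O:7][O:4][O:8][C@H:2]1C(C)(C)C` is a five-membered ring of two carbons and three oxygens. Going round it, C2 is joined to O8, O8 to O4, O4 to O7, O7 to C1, and C1 back to C2. The three oxygens form an unbroken chain, and every ring bond is drawn single.

What sits at the two ring carbons? C2 bears a tert-butyl group and one hydrogen, and C1 bears a methyl group and one hydrogen. Both carbons are drawn as stereocentres.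

What is new in the products? The ring is gone, and two open-chain molecules stand in its place. In the carbonyl oxide `CC(C)(C)/[CH:2]=[O+:8]/[O-:4]`, O8 bears a formal positive charge and O4, now terminal, bears a formal negative charge. The carbonyl compound `C[CH:1]=[O:7]` is neutral, with O7 as its carbonyl oxygen.

On geometries from B3LYP-D3(BJ)/def2-SVP throughout: electronic energies in the gas phase, with barriers from the reactant at its lowest located minimum.

19.0 kcal/mol at B3LYP/def2-SVP, 18.9 kcal/mol at B3LYP-D3(BJ)/def2-SVP: this step's barrier moves by -0.1 kcal/mol between the two.

The 31 steps of its class computed alike show -0.3 kcal/mol in the median for that change, eight of ten between -0.8 kcal/mol and +0.1 kcal/mol: this step lies inside that span.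

In the median the class hardly moves, by -0.3 kcal/mol: what matters is the allowance; the barrier at B3LYP-D3(BJ)/def2-SVP of a next step computed alike is estimated by its barrier at B3LYP/def2-SVP with the class's median added, give or take 0.5 kcal/mol: of the steps counted, eight of ten or more bear that out.

If nothing is added, this step's barrier at B3LYP/def2-SVP is 0.1 kcal/mol off the one at B3LYP-D3(BJ)/def2-SVP; once the median is added the distance is 0.2 kcal/mol (the sum: 18.7 kcal/mol): within the allowance; for this one step adding the median widens the miss.

This step is itself among the 31 steps counted.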